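Structures first. The step as drawn is `Clc1ccc([N:9]=[N+:5]=[N-:1])cc1.CS[C:6]#[C:3]C>>CS[c:6]1[n:9](-c2ccc(Cl)cc2)[n:5][n:1][c:3]1C`. N9, one end of the azide chain, carries a chlorophenyl ring. N1 is the other end of that chain and bears no group, and N5 lies between them. On the alkyne, C6 carries a sulfur with a methyl group on it, and C3 carries a plain methyl group. C6 and C3 are joined by a triple bond as drawn. I pair the ends from the product: N9-C6 forms and N1-C3 forms. That makes two new bonds. The product has a five-membered ring of three nitrogens and two carbons, and each substituent of the alkyne stays on its carbon. The step drawn here, read from left to right, is a 1,3-dipolar cycloaddition of an azide to an alkyne.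

Now I need a place to stand. The saddle point and the minima on both sides were optimised at B3LYP-D3(BJ)/def2-SVP. Every other level is a single point on those structures. The setting, unless another is named: electronic energy, B3LYP-D3(BJ)/def2-SVP, the gas phase, with a barrier measured from the separated molecules. Two questions are open. What does each change of level do to the barrier? And what barrier stands at each level?

I take the shifts in turn, and the basis set comes first. Going from B3LYP-D3(BJ)/def2-SVP to B3LYP-D3(BJ)/def2-TZVP//B3LYP-D3(BJ)/def2-SVP, in electronic energy in the gas phase, raises the barrier, counted from the separated molecules, by 3.5 kcal/mol. Next comes a different functional on that same basis set. Going from B3LYP-D3(BJ)/def2-SVP to PBE0-D3(BJ)/def2-TZVP//B3LYP-D3(BJ)/def2-SVP, in electronic energy in the gas phase, raises the barrier, counted from the separated molecules, by 3.2 kcal/mol. I move to a third functional, on the basis set of the geometry. Going from B3LYP-D3(BJ)/def2-SVP to ωB97X-D/def2-SVP//B3LYP-D3(BJ)/def2-SVP, in electronic energy in the gas phase, raises the barrier, counted from the separated molecules, by 5.4 kcal/mol. That third functional again, on another basis set. Going from B3LYP-D3(BJ)/def2-SVP to ωB97X-D/6-311+G(d,p)//B3LYP-D3(BJ)/def2-SVP, in electronic energy in the gas phase, raises the barrier, counted from the separated molecules, by 6.6 kcal/mol. And once more, on the basis set from my first move. Going from B3LYP-D3(BJ)/def2-SVP to ωB97X-D/def2-TZVP//B3LYP-D3(BJ)/def2-SVP, in electronic energy in the gas phase, raises the barrier, counted from the separated molecules, by 9.1 kcal/mol.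

Now the barriers themselves, in the same order. The geometry's own level is my starting point, with a barrier of 14.2 kcal/mol at B3LYP-D3(BJ)/def2-SVP in the gas phase, in electronic energy, above the separated molecules. The first single point yields a barrier of 17.7 kcal/mol at B3LYP-D3(BJ)/def2-TZVP//B3LYP-D3(BJ)/def2-SVP in the gas phase, in electronic energy, above the separated molecules. The second returns a barrier of 17.4 kcal/mol at PBE0-D3(BJ)/def2-TZVP//B3LYP-D3(BJ)/def2-SVP in the gas phase, in electronic energy, above the separated molecules. The third shows a barrier of 19.6 kcal/mol at ωB97X-D/def2-SVP//B3LYP-D3(BJ)/def2-SVP in the gas phase, in electronic energy, above the separated molecules. The fourth reports a barrier of 20.8 kcal/mol at ωB97X-D/6-311+G(d,p)//B3LYP-D3(BJ)/def2-SVP in the gas phase, in electronic energy, above the separated molecules. The fifth comes to a barrier of 23.3 kcal/mol at ωB97X-D/def2-TZVP//B3LYP-D3(BJ)/def2-SVP in the gas phase, in electronic energy, above the separated molecules.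

One more question remains. What energy separates the two ends of the step, level by level? I begin again with the geometry's own level, which assigns a -69.5 kcal/mol reaction energy at B3LYP-D3(BJ)/def2-SVP in the gas phase, in electronic energy, between the separate, relaxed molecules of the two sides. The first single point yields a -61.6 kcal/mol reaction energy at B3LYP-D3(BJ)/def2-TZVP//B3LYP-D3(BJ)/def2-SVP in the gas phase, in electronic energy, between the separate, relaxed molecules of the two sides. The second returns a -71.5 kcal/mol reaction energy at PBE0-D3(BJ)/def2-TZVP//B3LYP-D3(BJ)/def2-SVP in the gas phase, in electronic energy, between the separate, relaxed molecules of the two sides. The third shows a -75.6 kcal/mol reaction energy at ωB97X-D/def2-SVP//B3LYP-D3(BJ)/def2-SVP in the gas phase, in electronic energy, between the separate, relaxed molecules of the two sides. The fourth reports a -71.4 kcal/mol reaction energy at ωB97X-D/6-311+G(d,p)//B3LYP-D3(BJ)/def2-SVP in the gas phase, in electronic energy, between the separate, relaxed molecules of the two sides. The fifth comes to a -67.7 kcal/mol reaction energy at ωB97X-D/def2-TZVP//B3LYP-D3(BJ)/def2-SVP in the gas phase, in electronic energy, between the separate, relaxed molecules of the two sides.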